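Bonds to make and break, read off this drawing: `CN(C)C(=O)[N-:3]/[N+:1](C)=[N:2]/C.Br[C:8]#[CH:7]>>CN(C)C(=O)[N:3]1[N:1](C)[N:2](C)[CH:7]=[C:8]1Br`. As drawn, from left to right, this step is a 1,3-dipolar cycloaddition of an azimine to an alkyne.

Two bonds are new on the product side: N2-C7 forms at the alkyne carbon that bears hydrogen, and N3-C8 forms at the alkyne carbon that bears bromine. No atom leaves either molecule, and no link between two atoms is gone on the right. N2-N1, drawn double in the azimine, drops to a single bond. C7-C8, drawn triple in the alkyne, drops to a double bond.

The left side holds two molecules. The azimine is an open chain of three nitrogens with N1 in the middle, the formal negative charge on N3 and the formal positive charge on N1. N3, at one end of the chain, carries a dimethylcarbamoyl group. N2, at the other end, carries a methyl group, and N1 carries a methyl group as well. The alkyne has two carbons and nothing beyond that hydrogen and that bromine.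

The right side holds one neutral molecule: a ring of five atoms, three nitrogens in a row and then two carbons, with no formal charge left on N3 or N1.

The geometries, the harmonic frequencies and the energies all come from one level, B3LYP-D3(BJ)/def2-SVP in the gas phase; both reaction energies are differences between the separate, relaxed molecules of the two sides, product side less reactant side; in this class two molecules become one; 298.15 K, every species an ideal gas at 1 atm. A correction of +16.6 kcal/mol leads from this step's reaction energy of -62.6 kcal/mol in electronic energy to -46.0 kcal/mol in free energy. Two molecules end as one, so free motion has turned into vibration: the entropy term alone comes to +13.9 kcal/mol; the remaining +2.7 kcal/mol of the correction comes from zero-point energy and thermal enthalpy. Taking every class together, over 22,021 computed steps in which two molecules become one, none larger than 28 non-hydrogen atoms, around a median of +18.1 kcal/mol, four in five of the corrections lie from +16.1 kcal/mol to +19.7 kcal/mol; so a step of no known class is estimated by its electronic reaction energy plus 18.1 kcal/mol, with 2.0 kcal/mol as the margin. That count is mostly of cycloadditions, though, and a whole class of any kind can lie outside its margin, often at about 15 kcal/mol. For the 413 steps counted in this class alone the correction has a median of +17.3 kcal/mol and spans +15.5 kcal/mol to +18.9 kcal/mol in four cases of five; this step lies inside that range. On a further step of the class the estimate of the reaction energy in free energy is its electronic reaction energy plus 17.3 kcal/mol, give or take 1.8 kcal/mol, as far as that range reaches from the median; both margins are on the correction between the two kinds of energy, neither on the level's own error. Worked on this step, the rule by the count of molecules gives -44.5 kcal/mol; computed: -46.0 kcal/mol; 1.5 kcal/mol apart, inside the count's margin of 2.0 kcal/mol. By the class's rule the estimate is -62.6 kcal/mol plus 17.3 kcal/mol, or -45.3 kcal/mol: a gap of 0.7 kcal/mol to the computed -46.0 kcal/mol, inside that rule's margin of 1.8 kcal/mol; the nearer estimate is the class's.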